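`C[C:2](C)=[N:5][CH2:7][OH:9]`

Let us put both reactions on the board and mark what they share. In each, an isopropylidene carbon C2 is double-bonded to N5, N5 is bonded to C7, and C7 carries the hydroxyl oxygen O9. In each product O9 sits on C2, with its hydrogen kept, and the double bond lies between N5 and C7. Reading the drawings: C2-O9 forms, C7-O9 breaks, C2-N5 drops to a single bond, C7-N5 rises to a double bond. The reacting atoms form a ring of four atoms at the transition state in both.

The hydrogen member is `C[C:2](C)=[N:5][CH2:7][OH:9]>>C[C:2](C)([N:5]=[CH2:7])[OH:9]`, the amino member `C[C:2](C)=[N:5][CH:7](N)[OH:9]>>C[C:2](C)(/[N:5]=[CH:7]/N)[OH:9]`. The one change is on C7: a hydrogen there is replaced by an amino group. C7 is the very atom that gives up its bond to oxygen. What does that do to the barrier? How far has each carbon-oxygen bond come at the saddle point, and how long is it?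

Before any energy we fix our convention: what follows is electronic energy at B3LYP-D3/TZVP in the gas phase wherever nothing else is named, with each barrier counted from the reactant as the data set optimised it on its own. The energies are the RGD1 data set's own, at B3LYP-D3/TZVP; the set assigned each saddle point to its reaction with a trained classifier and reports no path followed from any of them at a DFT level; bond orders and charges are ours, at B3LYP-D3(BJ)/def2-SVP on the data set's geometries. For the barrier we then find that going from the hydrogen member to the amino member lowers the barrier in electronic energy at B3LYP-D3/TZVP in the gas phase (above the reactant as the data set optimised it on its own) by 16.0 kcal/mol, from 61.7 kcal/mol to 45.7 kcal/mol.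

Now the two saddle points, side by side. A word on terms: by bond order is meant the Wiberg bond order in the IAO basis, at B3LYP-D3(BJ)/def2-SVP on the data set's geometries. The amino group sits on C7. The bond we ask about next is C7-O9. On its share of change, the share of its change in bond order that C7-O9 has made at the transition state of the amino member, 68%, is larger than that at the transition state of the hydrogen member, 53%. In length, C7-O9 at the transition state of the amino member, 2.16 Å, is longer than that bond at the transition state of the hydrogen member, 1.98 Å.

Then the bond at the other carbon, C2-O9. Here the share of its change in bond order that C2-O9 has made at the transition state of the amino member, 31%, is smaller than that at the transition state of the hydrogen member, 42%, and C2-O9 at the transition state of the hydrogen member, 2.06 Å, is shorter than that bond at the transition state of the amino member, 2.22 Å.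

Within the amino member we can set the two bonds against each other: at the transition state of the amino member, C2-O9 is less advanced than C7-O9. For the hydrogen member we simply write both shares on the board: C2-O9 stands at 42% of its change in bond order at the transition state of the hydrogen member, and C7-O9 stands at 53% of its change in bond order. As for position, the transition state is central in both members.

Where does each step come out in energy? The computed answer is that the reaction energy in electronic energy at B3LYP-D3/TZVP in the gas phase (between the molecules of the two sides, each as the data set optimised it on its own) for the amino member, -6.9 kcal/mol, is lower than that for the hydrogen member, 0.1 kcal/mol.

Does the C7-O9 distance at the transition state go along with the barrier in this pair? In this pair the lower barrier in electronic energy at B3LYP-D3/TZVP in the gas phase goes with the longer C7-O9 distance at the transition state.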